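`O=[N+]([O-])c1ccc([C@@:8]2(C(F)(F)F)[CH2:4][C:5](=O)[O:6]2)cc1`

Which groups sit on the atoms that react? The quaternary carbon C8 bears a trifluoromethyl group and a benzene ring with a nitro group para to C8, and it is also bonded to the methylene carbon C4 and the ring oxygen O6. C4 carries two hydrogens and joins C8 to the carbonyl carbon C5, which bears an exocyclic oxygen and is bonded to O6. The reaction as drawn is `O=[N+]([O-])c1ccc([C@@:8]2(C(F)(F)F)[CH2:4][C:5](=O)[O:6]2)cc1>>O=[C:5]=[O:6].O=[N+]([O-])c1ccc([C:8](C(F)(F)F)=[CH2:4])cc1`.

As drawn, from left to right, this step is a loss of carbon dioxide from a beta-lactone ([2+2] cycloreversion to an alkene).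

What does the reactant hold? The ring in `O=[C:5]1[CH2:4][C@@:8](c2ccc([N+](=O)[O-])cc2)(C(F)(F)F)[O:6]1` has four members, running C8, C4, C5, O6 and back to C8. C5 and O6 form its ester linkage. C8 bears four different groups and is drawn with a defined configuration. The two hydrogens on C4 are the only ones in the ring; the other four hydrogens of the molecule stand on the benzene ring.

Which bonds are lost? Two bonds of the ring break, C4-C5 and C8-O6, and these lie on opposite sides of it. The ring opens into two fragments, one holding C5 and O6, the other holding C4 and C8.

What is new in the products? The two products are `O=[C:5]=[O:6]` and `[CH2:4]=[C:8](c1ccc([N+](=O)[O-])cc1)C(F)(F)F`. C4-C8 rises to a double bond, which leaves C8 bearing the trifluoromethyl group and the nitro-substituted benzene ring, and C4 bearing two hydrogens as a methylene end. O6-C5 rises to a double bond, which leaves C5 bearing two double bonds to oxygen.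

Electronic energies in the gas phase, barriers from the reactant at its lowest located minimum; both levels on geometries from B3LYP-D3(BJ)/def2-SVP.

From B3LYP-D3(BJ)/def2-SVP to B3LYP-D3(BJ)/def2-TZVP this step's barrier goes from 39.8 kcal/mol to 36.8 kcal/mol: by -3.0 kcal/mol.

Of its class 166 steps are computed alike: for them that move has a median of -3.1 kcal/mol, and eight of ten lie between -3.9 kcal/mol and -2.3 kcal/mol: this step lies inside that span.

What to allow for on a next step of this class computed alike: 0.8 kcal/mol around the barrier at B3LYP-D3(BJ)/def2-SVP with the class's median added, as in eight of ten or more of these steps.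

For this step the sum is 36.7 kcal/mol and the barrier at B3LYP-D3(BJ)/def2-TZVP 36.8 kcal/mol: 0.1 kcal/mol apart, within the allowance. On the same geometries the more reliable ωB97M-V/def2-TZVP gives this step a barrier of 47.5 kcal/mol.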